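The forecaster could see the drawn structures, the list of bonds that change, and nothing that a calculation returns: no length, no bond order, no energy. The reactant is `C=[CH:1][O:7][C:3](=C)[OH:9]`. In it C1, a vinyl carbon, is bonded to O7, and O7 is bonded to C3, which also carries a terminal methylene group and the hydroxyl oxygen O9. The products are `C=[C:3]=[O:7]` and `C=[CH:1][OH:9]`. Setting the two sides next to each other, C1-O9 forms, C1-O7 breaks and C3-O9 breaks, while C3-O7 rises to a double bond. The vinyl group thus stands on O7 in the reactant and on O9 in the product, and C3 keeps O7 alone.

The forecaster reasoned that C1, O7, C3 and O9 would have to close into a small ring of reacting atoms. It reasoned that such a ring would force poor orbital overlap, and that no group present would relieve this. The vinyl group and the oxygen lone pairs were thought to help only a little, so a high barrier was expected. For the geometry the forecaster pictured both bonds at C1 as substantially stretched, and it expected the new bond to O9 to be somewhat longer than the breaking bond to O7. The forecaster judged the products to be less stable than the reactant. It concluded that the transition state would be neither clearly early nor clearly late, and its guess was central.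

The saddle point and the energies are the RGD1 data set's: electronic energies at B3LYP-D3/TZVP in the gas phase, each side as the set optimised it, each molecule on its own. The set assigned the saddle point to this reaction with a trained classifier and reports no path followed from it at a DFT level. Bond orders (Wiberg, IAO basis) and IAO charges are ours, at B3LYP-D3(BJ)/def2-SVP on the set's geometries.

The geometry comes before the energies. At C1, the optimised saddle point has C1-O9 measuring 1.74 Å at the transition state. On this forming bond, the forecast of 2.00 Å for C1-O9 is 0.26 Å longer than the calculated value. The partner bond at the same carbon appears with C1-O7 measuring 1.89 Å. The forecast of 1.90 Å for C1-O7 is 0.01 Å longer than the calculated value and counts as a hit. The third bond of the ring, the one that frees O9 from C3, is found with C3-O9 measuring 1.49 Å, and the bond orders go with it: the bond order of C1-O7 at the transition state, 0.42, is smaller than that of C3-O9, 0.79. The remaining ring bond carries a C3-O7 bond order of 1.31 at the transition state.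

How far has each bond come in terms of bond order? For the two bonds at C1, C1-O9 has made 49% of its change in bond order, and C1-O7 has made 58% of its change in bond order. For the bond at C3, C3-O9 has made 25% of its change in bond order. Between the two breaking bonds, at the transition state, C3-O9 is less advanced than C1-O7. As a single figure for the ring, on average the three forming and breaking bonds stand at 44% of their change in bond order at the transition state. Where the saddle point stands between the two sides: the blind forecast that the transition state would be central holds: the saddle point is central.

The energies remain. For the fragmentation as a whole the data set yields a 6.4 kcal/mol reaction energy. The way back, from the two products, has a 57.9 kcal/mol reverse barrier above the separate products. In the forward direction the calculation gives a barrier of 64.3 kcal/mol above the reactant. Against that figure, the blind forecast of 50.0 kcal/mol for the barrier lies 14.3 kcal/mol under the calculated value.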